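I start with what sits around the reacting atoms in `CCC(=O)C[CH2:9][C:4](C)(C)[S@@:6](C)=[O:2]>>CCC(=O)C[CH:9]=[C:4](C)C.C[S:6][OH:2]`. C4 is a quaternary carbon. It carries two methyl groups and the sulfur S6. S6 carries a methyl group and the oxygen O2. Next to C4 stands C9, a methylene carbon that holds H9. C9 is joined through one further methylene to a ketone.

What must change? O2 must take H9 from C9. The H9-C9 bond breaks, the H9-O2 bond forms, the C4-S6 bond breaks, S6-O2 drops to a single bond, and C9-C4 rises to a double bond. The two products are the alkene `CCC(=O)CC=C(C)C` and `CSO`. The step drawn here, read from left to right, is a sulfoxide syn elimination.

How high should the barrier be, judged from the structures alone? The forecaster reasoned that the bond changes would be coupled in one cyclic motion and would need no charge separation. It expected a cost all the same from a partly broken carbon-sulfur bond that the new alkene would not yet repay. The forecaster judged that the tertiary centre at C4 would reduce the barrier somewhat.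

And the overall balance? The forecaster reasoned that the bonds lost and the bonds gained would nearly cancel. It expected a slight uphill tilt in electronic energy. The trisubstituted alkene should keep that cost small.

Now I need a number. Unless the sentence names something else, read every energy as electronic energy at ωB97M-V/def2-TZVP on geometries from B3LYP-D3(BJ)/def2-SVP in the gas phase and every barrier as measured from the reactant at its lowest located minimum. The calculation gives a barrier of 35.4 kcal/mol at ωB97M-V/def2-TZVP//B3LYP-D3(BJ)/def2-SVP in the gas phase, in electronic energy, above the reactant at its lowest located minimum. The blind forecast of 30.0 kcal/mol for the barrier in electronic energy above the reactant at its lowest located minimum at ωB97M-V/def2-TZVP//B3LYP-D3(BJ)/def2-SVP in the gas phase came out 5.4 kcal/mol too low.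

The zero comes next. So far I have counted from the reactant at its lowest located minimum. The path has its own minimum at the reactant end. From that point I read a barrier of 34.2 kcal/mol at ωB97M-V/def2-TZVP//B3LYP-D3(BJ)/def2-SVP in the gas phase, in electronic energy, above the minimum at the reactant end of the path.

Now the level. I keep the geometries and change only the method. On the geometries optimised at B3LYP-D3(BJ)/def2-SVP, the saddle point's and those of the minima on both sides, the barrier in electronic energy above the reactant at its lowest located minimum in the gas phase comes to 23.7 kcal/mol at B3LYP-D3(BJ)/def2-SVP, 25.9 kcal/mol at B3LYP/6-31G(d), 34.7 kcal/mol at ωB97X-D/def2-TZVP and 35.4 kcal/mol at ωB97M-V/def2-TZVP. I take the geometry's own level as my reference and go through the shifts one at a time. With B3LYP-D3(BJ)/def2-SVP as the reference, B3LYP/6-31G(d)//B3LYP-D3(BJ)/def2-SVP gives a barrier, counted from the reactant at its lowest located minimum, that is 2.2 kcal/mol higher, in electronic energy in the gas phase. Then, on the same footing, with B3LYP-D3(BJ)/def2-SVP as the reference, ωB97X-D/def2-TZVP//B3LYP-D3(BJ)/def2-SVP gives a barrier, counted from the reactant at its lowest located minimum, that is 11.0 kcal/mol higher, in electronic energy in the gas phase.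

Where does the step lead? The path ends with a 10.3 kcal/mol reaction energy at ωB97M-V/def2-TZVP//B3LYP-D3(BJ)/def2-SVP in the gas phase, in electronic energy, between the minima at the two ends of the path. The geometry's own level gives a 1.3 kcal/mol reaction energy at B3LYP-D3(BJ)/def2-SVP in the gas phase, in electronic energy, between the minima at the two ends of the path. The separated products show a 17.9 kcal/mol reaction energy at ωB97M-V/def2-TZVP//B3LYP-D3(BJ)/def2-SVP in the gas phase, in electronic energy, between the separate, relaxed molecules of the two sides. The blind forecast of 5.0 kcal/mol for the reaction energy in electronic energy between the separate, relaxed molecules of the two sides at ωB97M-V/def2-TZVP//B3LYP-D3(BJ)/def2-SVP in the gas phase came out 12.9 kcal/mol too low.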